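The forecaster saw the structures and the bonds that change, and it saw no number from the calculation. The step is `Fc1ccccc1[C:8]1=[CH:3][CH:6]=[CH:7][CH2:4][S:2]1>>Fc1ccccc1[C:8](/[CH:3]=[CH:6]\[CH:7]=[CH2:4])=[S:2]`. Read the left side first. The ring has six atoms: S2, the saturated carbon C4, and the four carbons C7, C6, C3 and C8. Its two double bonds are C7-C6 and C3-C8, and C8 also carries a phenyl ring with a fluorine beside the point of attachment. C4 carries two hydrogens, and C7, C6 and C3 carry one each.

Now the right side. S2-C4 breaks, so the ring is gone and a chain of five carbons runs C4, C7, C6, C3, C8, with S2 on its end. S2-C8 rises to a double bond, C4-C7 rises to a double bond and C6-C3 rises to a double bond, while C7-C6 and C3-C8 each drop to a single bond. The two hydrogens stay on C4, which becomes the methylene end of the chain. The fluorinated phenyl ring stays as drawn on both sides.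

The step drawn here, read from left to right, is a six-electron ring opening of a 2H-thiopyran, in which the bond from sulfur to the saturated ring carbon breaks, to an open-chain thiocarbonyl compound with a cis middle double bond.

What would a chemist make of that with no numbers at hand? The forecaster reasoned that the new carbon-sulfur double bond would be weak. It concluded that the open thione should lie above the ring in energy. The forecaster inferred that the transition state should be late. It expected the breaking bond to be stretched already and the thione character to be largely developed. It thought the fluorinated phenyl ring on C8 would help a little by conjugating with the new double bond. The forecaster argued that the long, soft bonds of sulfur would let S2-C4 stretch a good way before the saddle point. The forecaster concluded with one figure for the barrier and one for the S2-C4 distance.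

That leaves three questions: how long S2-C4 is at the top of the climb, how high the climb is, and what the top looks like. Start with the geometry. The calculation locates a saddle point with a single imaginary frequency of 284i cm-1, and the path has a single stage. The bond that has to go begins with an S2-C4 distance of 1.83 Å at the reactant end of the path. At the top of the climb the same two atoms show an S2-C4 distance of 2.61 Å at the transition state. The forecast of 2.48 Å for S2-C4 turned out 0.13 Å too short, which counts as a hit.

Next comes the energy, and the ground rules need stating. What follows is electronic energy at ωB97X-D/def2-SVP on geometries from B3LYP-D3(BJ)/def2-SVP in the gas phase, with each barrier counted from the minimum at the reactant end of the path, wherever nothing else is named. Ring and open chain are separated by a 25.0 kcal/mol reaction energy at ωB97X-D/def2-SVP//B3LYP-D3(BJ)/def2-SVP in the gas phase, in electronic energy, between the minima at the two ends of the path. What does the surrounding medium do to the climb? At B3LYP-D3(BJ)/def2-SVP, in electronic energy, the SMD (solvation model based on density) continuum model of acetonitrile in place of the gas phase moves the barrier, counted from the reactant at its lowest located minimum, by 0.2 kcal/mol: the two values count as about the same. Likewise, at B3LYP-D3(BJ)/def2-SVP, in electronic energy, the SMD (solvation model based on density) continuum model of toluene in place of the gas phase moves the barrier, counted from the reactant at its lowest located minimum, by 0.1 kcal/mol: the two values count as about the same. Then comes the choice of method for the energy. Keeping the structures of the saddle point and of the minima on both sides as B3LYP-D3(BJ)/def2-SVP gave them, the barrier in electronic energy above the minimum at the reactant end of the path in the gas phase is 26.6 kcal/mol at B3LYP-D3(BJ)/def2-SVP, 26.1 kcal/mol at B3LYP/6-31G(d), 26.7 kcal/mol at B3LYP-D3(BJ)/def2-TZVP, 32.2 kcal/mol at M06-2X/6-31G(d) and 32.3 kcal/mol at ωB97X-D/def2-SVP. The blind forecast of 33.0 kcal/mol for the barrier in electronic energy above the minimum at the reactant end of the path at ωB97X-D/def2-SVP//B3LYP-D3(BJ)/def2-SVP in the gas phase turned out 0.7 kcal/mol too high, which counts as a hit.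

Last, the look of the saddle point. By bond order is meant the Wiberg bond order in the IAO basis, by charge the IAO charge, at B3LYP-D3(BJ)/def2-SVP. How far has each bond come? The breaking bond stands at a bond order of 0.31 for S2-C4 at the transition state. S2-C4 has made 75% of its change in bond order. Along the chain the calculation has a bond order of 1.49 for S2-C8, a bond order of 1.57 for C4-C7 and a bond order of 1.49 for C6-C3. Next come a bond order of 1.32 for C7-C6 and a bond order of 1.31 for C3-C8. At the two ends of the breaking bond, the calculation shows S2 with a charge of 0.16 e at the reactant end of the path and S2 with a charge of -0.07 e at the transition state. Its partner appears as C4 with a charge of -0.32 e at the reactant end of the path and C4 with a charge of -0.21 e at the transition state. The blind forecast that the transition state would be late holds: this is a late transition state.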